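Five atoms make up the ring in which the bonds change, and the reaction as drawn shows them: `[CH2:5]=[NH+:8][CH2-:2].CN(C)[CH:3]=[CH2:1]>>CN(C)[C@H:3]1[CH2:2][NH:8][CH2:5][CH2:1]1`. C5, N8 and C2 belong to `[CH2:5]=[NH+:8][CH2-:2]`; C1 and C3 belong to `[CH2:1]=[CH:3]N(C)C`, and the dimethylamino group stands on C3. Two bonds form, C5-C1 and C2-C3. C5-N8 drops to a single bond, and C1-C3 drops to a single bond. The product is `CN(C)[C@@H:3]1[CH2:1][CH2:5][NH:8][CH2:2]1`, a five-membered ring that holds N8. The transition state is exo.

As drawn, from left to right, this step is a 1,3-dipolar cycloaddition of an azomethine ylide to an alkene.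

How high does this one saddle point stand? Unless something else is named, an energy here is an electronic energy at ωB97M-V/def2-TZVP on geometries from B3LYP-D3(BJ)/def2-SVP in the gas phase and a barrier is counted from the separated molecules. The calculation gives a 6.0 kcal/mol barrier above the separated molecules, in electronic energy at ωB97M-V/def2-TZVP//B3LYP-D3(BJ)/def2-SVP in the gas phase.

What becomes of that number when the kind of energy changes? The first move brings a 7.8 kcal/mol barrier above the separated molecules, in electronic energy with zero-point energy at ωB97M-V/def2-TZVP//B3LYP-D3(BJ)/def2-SVP in the gas phase. The next kind gives a 6.9 kcal/mol barrier above the separated molecules, in enthalpy at ωB97M-V/def2-TZVP//B3LYP-D3(BJ)/def2-SVP in the gas phase. With the following kind, the climb comes out as a 19.4 kcal/mol barrier above the separated molecules, in free energy (harmonic, 1 atm) at ωB97M-V/def2-TZVP//B3LYP-D3(BJ)/def2-SVP in the gas phase. Changing the standard state gives a 17.5 kcal/mol barrier above the separated molecules, in free energy (harmonic, 1 M) at ωB97M-V/def2-TZVP//B3LYP-D3(BJ)/def2-SVP in the gas phase.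

What do the soft vibrations do to these figures? The treatment of low modes after Grimme gives each vibration an entropy between that of a harmonic oscillator and that of a free rotor, nearer the rotor the softer the vibration, while zero-point energy and enthalpy stay harmonic. Treated in this way, the step has a 19.9 kcal/mol barrier above the separated molecules, in free energy (low modes after Grimme, 1 atm) at ωB97M-V/def2-TZVP//B3LYP-D3(BJ)/def2-SVP in the gas phase. The other standard state gives an 18.0 kcal/mol barrier above the separated molecules, in free energy (low modes after Grimme, 1 M) at ωB97M-V/def2-TZVP//B3LYP-D3(BJ)/def2-SVP in the gas phase.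

And if the structures stay and the method changes? Keeping the structures of the saddle point and of the minima on both sides as B3LYP-D3(BJ)/def2-SVP gave them, the barrier in electronic energy above the separated molecules in the gas phase is 3.6 kcal/mol at B3LYP-D3(BJ)/def2-SVP, 8.8 kcal/mol at B3LYP/6-31G(d), 2.0 kcal/mol at B3LYP-D3(BJ)/6-31G(d), 5.9 kcal/mol at M06-2X/def2-TZVP and 6.0 kcal/mol at ωB97M-V/def2-TZVP.

How does each of these stand against the level of the geometry? For the first, with B3LYP-D3(BJ)/def2-SVP as the reference, B3LYP/6-31G(d)//B3LYP-D3(BJ)/def2-SVP gives a barrier, counted from the separated molecules, that is 5.2 kcal/mol higher, in electronic energy in the gas phase. For the second, with B3LYP-D3(BJ)/def2-SVP as the reference, B3LYP-D3(BJ)/6-31G(d)//B3LYP-D3(BJ)/def2-SVP gives a barrier, counted from the separated molecules, that is 1.6 kcal/mol lower, in electronic energy in the gas phase. For the third, with B3LYP-D3(BJ)/def2-SVP as the reference, M06-2X/def2-TZVP//B3LYP-D3(BJ)/def2-SVP gives a barrier, counted from the separated molecules, that is 2.3 kcal/mol higher, in electronic energy in the gas phase.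

Where does the step lead? It ends with a reaction energy that comes to -64.1 kcal/mol between the minima at the two ends of the path, in electronic energy at ωB97M-V/def2-TZVP//B3LYP-D3(BJ)/def2-SVP in the gas phase. The calculation also has a reaction energy that comes to -54.5 kcal/mol between the minima at the two ends of the path, in electronic energy at B3LYP-D3(BJ)/def2-SVP in the gas phase.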